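What happens, bond by bond, when the nitrogen group leaves this four-membered ring, and how high is the climb?

Start at the reactant end of the path, with every bond still as drawn in `CC1(C)C[CH:2]([N+:9](C)(C)[O-:5])[CH2:3]1`. The ring has four carbon atoms. C2 is joined to C3 and to a methylene carbon, and C3 is joined to the ring carbon with the two methyl groups. C2 also carries N9, which bears two methyl groups and O5. N9 has a formal positive charge and O5 a formal negative one. C3 carries H3. Counting along the bonds, the chain runs O5, N9, C2, C3, H3, and the two ends of that chain are the atoms of the new bond.

The step as drawn is `CC1(C)C[CH:2]([N+:9](C)(C)[O-:5])[CH2:3]1>>CC1(C)C[CH:2]=[CH:3]1.C[N:9](C)[OH:5]`. The step drawn here, read from left to right, is a Cope elimination.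

Read the two sides atom by atom. H3-O5 forms. H3-C3 and C2-N9 break. C3-C2 rises to a double bond. One product is `CC1(C)[CH:3]=[CH:2]C1`, which keeps the four-membered ring with C2 and C3 joined by a double bond. The other is `C[N:9](C)[OH:5]`, where N9 keeps its two methyl groups and O5 now carries the former H3.

Now we can walk along the path. For all that comes next, unless something else is named, barriers are counted from the minimum at the reactant end of the path and given in electronic energy, in the gas phase, at B3LYP-D3(BJ)/def2-SVP. Throughout, the bond orders are of Wiberg's kind, in the IAO basis and the charges are IAO charges.

Keep your eye on H3 and on C2-N9: at 25% of the stretch of the path in which the bonds change, the electronic energy at B3LYP-D3(BJ)/def2-SVP in the gas phase is 17.0 kcal/mol above the minimum at the reactant end of the path, with H3-O5 at 1.72 Å (bond order 0.11), H3-C3 at 1.12 Å (0.82), C2-N9 at 1.92 Å (0.62).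

Where does the transition state lie? The transition state is reached at 46% of the stretch of the path in which the bonds change. In the calculation the climb to it comes to a barrier of 25.6 kcal/mol at B3LYP-D3(BJ)/def2-SVP in the gas phase, in electronic energy, above the minimum at the reactant end of the path. Beside it stands a barrier of 34.5 kcal/mol at ωB97M-V/def2-TZVP//B3LYP-D3(BJ)/def2-SVP in the gas phase, in electronic energy, above the minimum at the reactant end of the path.

How far have the forming and breaking bonds come there? At the transition state the three forming and breaking bonds stand, on average, at 55% of their change in bond order; under 40% counts as early and over 60% as late, so it is central; the per cent of the stretch measures something else, the place on the way.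

Do H3-O5 and H3-C3 change together or one after the other? Along the path H3-C3 and H3-O5 change together. And what of C2-N9, the bond to the departing nitrogen? C2-N9 has made half of its change by 42% of the stretch of the path in which the bonds change.

Now look again at H3, now between O5 and C3, and at N9 on C2: at 73% of the stretch of the path in which the bonds change, the electronic energy at B3LYP-D3(BJ)/def2-SVP in the gas phase is 17.2 kcal/mol above the minimum at the reactant end of the path, with H3-O5 at 1.00 Å (bond order 0.76), H3-C3 at 1.83 Å (0.10), C2-N9 at 2.34 Å (0.13).

At 73% of that stretch the path is not yet at its end: the energy there lies 9.2 kcal/mol above the minimum at the product end of the path. The calculation gives an 8.0 kcal/mol reaction energy at B3LYP-D3(BJ)/def2-SVP in the gas phase, in electronic energy, between the minima at the two ends of the path.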